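`C[C:5]#[N+:4][O-:7].COC(=O)[C:1](CO)=[CH2:6]`

Two bonds to make, C5-C6 and O7-C1, and none to break outright: `C[C:5]#[N+:4][O-:7].COC(=O)[C:1](CO)=[CH2:6]>>COC(=O)[C@@:1]1(CO)[O:7][N:4]=[C:5](C)[CH2:6]1`. As drawn, from left to right, this step is a 1,3-dipolar cycloaddition of a nitrile oxide to an alkene.

The nitrile oxide is `C[C:5]#[N+:4][O-:7]`. Its reacting end is a short linear-drawn chain: C5 triple-bonded to N4, and N4 single-bonded to O7. C5 carries a methyl group as its only other substituent. As drawn, N4 has a formal positive charge and O7 a formal negative charge. The alkene is `COC(=O)[C:1](CO)=[CH2:6]`, with its double bond between C1 and C6. C6 is a plain methylene end with two hydrogens. C1 bears two substituents, a methyl ester group and a hydroxymethyl group, and the hydroxyl of that second group takes no part in the bond changes as drawn. Both substituents stand on the same alkene carbon, so the two ends of the double bond are different, and the drawing pairs them one way: the methylene end C6 joins the carbon C5, and the substituted C1 joins the oxygen O7. Along with the two new bonds, C5-N4 drops to a double bond and C6-C1 drops to a single bond. At the transition state the reacting atoms form a ring of five atoms, and the ester carbonyl group is s-cis to the reacting C6-C1 double bond.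

New in the product `COC(=O)[C@:1]1(CO)[CH2:6][C:5](C)=[N:4][O:7]1` is a five-membered ring of O7, N4, C5, C6 and C1, with no formal charge left on any atom. C1 now bears O7, C6, the ester group and the hydroxymethyl group, four different neighbours, and the drawing gives it one configuration.

Geometries from B3LYP-D3(BJ)/def2-SVP; on them electronic energies in the gas phase, barriers from the separated molecules. This step's barrier reads 11.7 kcal/mol at B3LYP/def2-SVP and 4.7 kcal/mol at B3LYP-D3(BJ)/def2-SVP, a move by -7.0 kcal/mol. Of its class 1,455 steps are computed alike: for them that move has a median of -7.7 kcal/mol, and eight of ten lie between -9.1 kcal/mol and -6.3 kcal/mol: this step lies inside that span. For a next step of this class computed alike: add the class's median to the barrier at B3LYP/def2-SVP and allow for 1.4 kcal/mol: in eight of ten or more of these steps the sum lay that near the barrier at B3LYP-D3(BJ)/def2-SVP. For this step too the sum came within the allowance: 4.0 kcal/mol, 0.7 kcal/mol from its barrier at B3LYP-D3(BJ)/def2-SVP; taken as it is, the barrier at B3LYP/def2-SVP misses that at B3LYP-D3(BJ)/def2-SVP by 7.0 kcal/mol; this step is itself among the 1,455 steps counted.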